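`C[N:1]1[C:3](=[O:6])[C:10](=[O:2])[CH:7]=[C:8]1c1ccc(Cl)cc1`

Two bonds break in this step: N1-C3 and C3-C10. Both of them belong to C3, the carbonyl carbon that carries O6, and both lie in the five-membered ring of `C[N:1]1[C:3](=[O:6])[C:10](=[O:2])[CH:7]=[C:8]1c1ccc(Cl)cc1`. With these two bonds gone, C3 and O6 leave as `[C-]#[O+]`, and C3-O6 rises to a triple bond. What remains is an open chain, `C/[N:1]=[C:8](/[CH:7]=[C:10]=[O:2])c1ccc(Cl)cc1`, in which the bonds of the old ring are rearranged: N1-C8 rises to a double bond, C10-C7 rises to a double bond, and C7-C8 drops to a single bond. O2 stays on C10.

The step drawn here, read from left to right, is a loss of carbon monoxide from a pyrrole-2,3-dione to an imidoylketene.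

Where do the structures of this step come from? The saddle point and the minima on both sides were optimised at B3LYP-D3(BJ)/def2-SVP. Every other level named below is a single point on those geometries. That leaves three open questions: how high is the barrier at each level, what energy separates the two sides, and how far does each single point stand from the level of the geometries?

Start with the barrier. Barriers are counted from the reactant at its lowest located minimum; unless something else is named they are given in electronic energy, in the gas phase, at B3LYP-D3(BJ)/def2-SVP. The ring opening faces a 45.3 kcal/mol barrier in electronic energy above the reactant at its lowest located minimum at B3LYP-D3(BJ)/def2-SVP in the gas phase.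

What do the single points give for this saddle point? The first of them yields a 45.0 kcal/mol barrier in electronic energy above the reactant at its lowest located minimum at M06-2X/6-31G(d)//B3LYP-D3(BJ)/def2-SVP in the gas phase. The second comes to a 52.8 kcal/mol barrier in electronic energy above the reactant at its lowest located minimum at PBE0-D3(BJ)/def2-SVP//B3LYP-D3(BJ)/def2-SVP in the gas phase. The third brings a 43.2 kcal/mol barrier in electronic energy above the reactant at its lowest located minimum at ωB97M-V/def2-TZVP//B3LYP-D3(BJ)/def2-SVP in the gas phase. The fourth stands at a 46.3 kcal/mol barrier in electronic energy above the reactant at its lowest located minimum at ωB97X-D/def2-TZVP//B3LYP-D3(BJ)/def2-SVP in the gas phase.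

What energy lies between the ring and its two products? The calculation arrives at a reaction energy of 41.6 kcal/mol in electronic energy between the separate, relaxed molecules of the two sides at B3LYP-D3(BJ)/def2-SVP in the gas phase. In the same sequence of single points, the first yields a reaction energy of 36.4 kcal/mol in electronic energy between the separate, relaxed molecules of the two sides at M06-2X/6-31G(d)//B3LYP-D3(BJ)/def2-SVP in the gas phase. The second comes to a reaction energy of 50.3 kcal/mol in electronic energy between the separate, relaxed molecules of the two sides at PBE0-D3(BJ)/def2-SVP//B3LYP-D3(BJ)/def2-SVP in the gas phase. The third brings a reaction energy of 30.6 kcal/mol in electronic energy between the separate, relaxed molecules of the two sides at ωB97M-V/def2-TZVP//B3LYP-D3(BJ)/def2-SVP in the gas phase. The fourth stands at a reaction energy of 34.1 kcal/mol in electronic energy between the separate, relaxed molecules of the two sides at ωB97X-D/def2-TZVP//B3LYP-D3(BJ)/def2-SVP in the gas phase.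

How far, then, does each single point stand from the level of the geometries, for the barrier? Take them in the same sequence once more. Set against B3LYP-D3(BJ)/def2-SVP, M06-2X/6-31G(d)//B3LYP-D3(BJ)/def2-SVP moves the barrier, counted from the reactant at its lowest located minimum, by 0.3 kcal/mol, which counts as about the same, both in electronic energy in the gas phase. For the second single point, set against B3LYP-D3(BJ)/def2-SVP, PBE0-D3(BJ)/def2-SVP//B3LYP-D3(BJ)/def2-SVP raises the barrier, counted from the reactant at its lowest located minimum, by 7.6 kcal/mol, both in electronic energy in the gas phase. For the third, set against B3LYP-D3(BJ)/def2-SVP, ωB97M-V/def2-TZVP//B3LYP-D3(BJ)/def2-SVP lowers the barrier, counted from the reactant at its lowest located minimum, by 2.1 kcal/mol, both in electronic energy in the gas phase. For the fourth, set against B3LYP-D3(BJ)/def2-SVP, ωB97X-D/def2-TZVP//B3LYP-D3(BJ)/def2-SVP raises the barrier, counted from the reactant at its lowest located minimum, by 1.1 kcal/mol, both in electronic energy in the gas phase.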